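`C/[N:1]=[C:9](\c1ccccc1)[O:7][c:8]1ccccc1`

Looking at the groups around the reacting atoms: N1 carries a methyl group and no hydrogen, and a double bond joins it to C9. C9 carries a phenyl ring and O7, and O7 links on to C8, the ring carbon of a second phenyl ring. The starting molecule is an imidate with a phenoxy group on C9. The whole step as drawn: `C/[N:1]=[C:9](\c1ccccc1)[O:7][c:8]1ccccc1>>C[N:1]([C:9](c1ccccc1)=[O:7])[c:8]1ccccc1`. The step drawn here, read from left to right, is a Chapman rearrangement.

One molecule goes in and one comes out, with no partner or reagent drawn. The two structures are isomers, and both are neutral, with no formal charge on any atom. Four atoms take part: N1, C9, O7 and C8. In the reactant N1 and C8 share no bond; the chain through C9 and O7 connects them. Four bonds change. C8-O7 breaks, and C8-N1 forms as the new bond. O7-C9 rises to a double bond, and C9-N1 drops to a single bond. No hydrogen changes place in this step. The phenyl ring containing C8 stays whole, all six ring atoms of it, and its point of attachment changes from O7 to N1. The phenyl ring on C9 and the methyl group on N1 stay where they are drawn. The product is an amide: N1 now bears three carbons, namely the methyl carbon, C8 and C9, and O7 is a carbonyl oxygen bonded to C9 alone.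

Both barriers are electronic energies in the gas phase, counted from the reactant at its lowest located minimum, on geometries from B3LYP-D3(BJ)/def2-SVP. 39.2 kcal/mol at B3LYP/def2-SVP, 39.3 kcal/mol at B3LYP-D3(BJ)/def2-SVP: this step's barrier moves by +0.1 kcal/mol between the two. Of its class 117 steps are computed alike: for them that move has a median of -0.3 kcal/mol, and eight of ten lie between -1.6 kcal/mol and +0.2 kcal/mol: this step lies inside that span. The class's median move, -0.3 kcal/mol, is small: what counts on a next step of this class computed alike is the allowance: the barrier at B3LYP/def2-SVP with the median added came within 1.3 kcal/mol of the barrier at B3LYP-D3(BJ)/def2-SVP in eight of ten or more of these steps. For this step too the sum came within the allowance: 38.9 kcal/mol, 0.4 kcal/mol from its barrier at B3LYP-D3(BJ)/def2-SVP; taken as it is, the barrier at B3LYP/def2-SVP misses that at B3LYP-D3(BJ)/def2-SVP by 0.1 kcal/mol; this step is one of the 117 steps counted.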